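`C[O-:8].C[CH2:3][Br:2]>>C[O:8][CH2:3]C.[Br-:2]` shows a methoxide anion meeting ethyl bromide. Of the atoms drawn here, is the bromine at the end of the ethyl group the one whose charge has changed by the greatest amount toward negative at the transition state?

As drawn, one molecule is an oxygen anion that carries a single methyl group. The other is a two-carbon chain whose methylene carbon holds the bromine. O8-C3 forms and C3-Br2 breaks, and the products are ethyl methyl ether and a free bromide ion. To name the two, partner A is `C[O-:8]`, which bears O8, and partner B is `C[CH2:3][Br:2]`, which bears Br2 and C3. For the oxygen anion and the alkyl bromide, each end of the path is one complex in which the molecules lie side by side.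

Atom by atom, the IAO charge, at B3LYP-D3(BJ)/ma-def2-SVP (with p functions on hydrogen), in e at the reactant end of the path, then at the transition state, then at the product end: O8 -1.01, -0.86, -0.43; C3 -0.23, -0.11, -0.02; Br2 -0.16, -0.49, -0.99.

Br2 is the halogen bonded to the methylene carbon of the ethyl group, and it is drawn as the bromide ion on the product side. In the calculation, among the labelled atoms Br2 has become more negative by 0.33 e on the way to the transition state, more than any other. O8 is the anionic oxygen of the methoxide, with its methyl group as the only neighbour in the starting drawing and with a carbon on either side in the ether. At that oxygen, the largest shift toward positive charge among the labelled atoms on the way to the transition state is O8's: 0.15 e. For oxygen, methylene carbon and bromine as a set, of the whole shift in charge on the labelled atoms the larger part lies after the transition state.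

In the order given above, the bonds that change have these Wiberg orders (IAO basis, at B3LYP-D3(BJ)/ma-def2-SVP (with p functions on hydrogen)): O8-C3 0.00, 0.21, 0.95; C3-Br2 0.94, 0.63, 0.00.

Over the bonds that form or break (O8-C3 and C3-Br2) the synchronicity at the transition state comes to 0.79; at 1 all of them would have gone through the same share of their change in bond order.

The methylene carbon C3 carries a methyl group, two hydrogens and the bromine, and the oxygen comes in as a fifth neighbour at the transition state. On the cost of bending each molecule into shape, to reach its shape at the transition state partner B needs 8.5 kcal/mol of electronic energy and partner A 0.1 kcal/mol at B3LYP-D3(BJ)/ma-def2-SVP (with p functions on hydrogen) in a conductor-like polarizable continuum model of acetonitrile: the larger part of the distortion is partner B's. Between the oxygen anion and the reshaped ethyl bromide the computed structure has an electronic interaction energy of -4.7 kcal/mol between the two distorted partners at the transition state at B3LYP-D3(BJ)/ma-def2-SVP (with p functions on hydrogen) in a conductor-like polarizable continuum model of acetonitrile. For the displacement of bromide at the methylene carbon the calculation finds a barrier in electronic energy above the separated molecules at ωB97M-V/def2-TZVP//B3LYP-D3(BJ)/ma-def2-SVP (with p functions on hydrogen) in a conductor-like polarizable continuum model of acetonitrile that comes to 4.2 kcal/mol.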